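`Brc1ccc(C2([S@H+:5][SiH2-:1])CC2)cc1`

Si1-H5 has to form and S5-H5 has to break in `Brc1ccc(C2([S@H+:5][SiH2-:1])CC2)cc1>>Brc1ccc(C2([S:5][SiH3:1])CC2)cc1`. H5 leaves S5, which bears a formal plus charge, and arrives on Si1, which bears a formal minus charge; the product as drawn bears neither charge. Si1 and S5 stay joined as drawn, and the three-membered carbon ring and the bromine-bearing benzene ring stand on both sides of the arrow.

As drawn, from left to right, this step is a shift of a hydrogen from sulfur to silicon in the Lewis adduct of a silylene with a single thiol molecule, the second half of the insertion into the S-H bond, computed in the gas phase.

What has to be known? How high is the barrier of this shift? Does that figure stay put when the kind of energy changes, when the level changes, when a medium surrounds the molecule? And where does the step end?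

A figure needs a convention. Here, unless something else is named, an energy here is an electronic energy at ωB97M-V/def2-TZVP on geometries from B3LYP-D3(BJ)/def2-SVP in the gas phase and a barrier is counted from the reactant at its lowest located minimum. The shift of H5 faces a 19.6 kcal/mol barrier above the reactant at its lowest located minimum, in electronic energy at ωB97M-V/def2-TZVP//B3LYP-D3(BJ)/def2-SVP in the gas phase.

That is a bare electronic figure. What happens once vibration enters? Next comes a 17.3 kcal/mol barrier above the reactant at its lowest located minimum, in electronic energy with zero-point energy at ωB97M-V/def2-TZVP//B3LYP-D3(BJ)/def2-SVP in the gas phase. Thermal terms are the next thing to ask about, and with them the step has a 17.2 kcal/mol barrier above the reactant at its lowest located minimum, in enthalpy at ωB97M-V/def2-TZVP//B3LYP-D3(BJ)/def2-SVP in the gas phase.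

The free energy of activation is the difference in free energy between the saddle point and the reactant, the quantity that enters the rate of a step.

For this shift the calculation has a 17.2 kcal/mol barrier above the reactant at its lowest located minimum, in free energy (harmonic, 1 atm) at ωB97M-V/def2-TZVP//B3LYP-D3(BJ)/def2-SVP in the gas phase. On the level that made the geometries, at B3LYP-D3(BJ)/def2-SVP in the gas phase, free energy (harmonic, 1 atm) in place of electronic energy lowers the barrier, counted from the reactant at its lowest located minimum, by 2.4 kcal/mol. How much hangs on the low modes? Their treatment brings a 17.3 kcal/mol barrier above the reactant at its lowest located minimum, in free energy (low modes after Grimme, 1 atm) at ωB97M-V/def2-TZVP//B3LYP-D3(BJ)/def2-SVP in the gas phase. And the standard state? With it moved, the step shows a 17.2 kcal/mol barrier above the reactant at its lowest located minimum, in free energy (harmonic, 1 M) at ωB97M-V/def2-TZVP//B3LYP-D3(BJ)/def2-SVP in the gas phase. The same move on the other treatment of the low modes brings a 17.3 kcal/mol barrier above the reactant at its lowest located minimum, in free energy (low modes after Grimme, 1 M) at ωB97M-V/def2-TZVP//B3LYP-D3(BJ)/def2-SVP in the gas phase.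

Is the electronic figure tied to one method? Keeping the structures of the saddle point and of the minima on both sides as B3LYP-D3(BJ)/def2-SVP gave them, the barrier in electronic energy above the reactant at its lowest located minimum in the gas phase is 15.2 kcal/mol at B3LYP-D3(BJ)/def2-SVP, 16.3 kcal/mol at B3LYP/6-31G(d), 16.5 kcal/mol at PBE0-D3(BJ)/def2-TZVP and 19.6 kcal/mol at ωB97M-V/def2-TZVP. Measured against the level of the geometries, going from B3LYP-D3(BJ)/def2-SVP to B3LYP/6-31G(d)//B3LYP-D3(BJ)/def2-SVP, in electronic energy in the gas phase, raises the barrier, counted from the reactant at its lowest located minimum, by 1.1 kcal/mol. Likewise, going from B3LYP-D3(BJ)/def2-SVP to PBE0-D3(BJ)/def2-TZVP//B3LYP-D3(BJ)/def2-SVP, in electronic energy in the gas phase, raises the barrier, counted from the reactant at its lowest located minimum, by 1.3 kcal/mol.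

Does a surrounding continuum move the barrier? The barrier, counted from the reactant at its lowest located minimum, rises by 2.1 kcal/mol on the way from the gas phase into a conductor-like polarizable continuum model of toluene, at B3LYP-D3(BJ)/def2-SVP, in electronic energy. Beside that stands a second model of the same solvent: the barrier, counted from the reactant at its lowest located minimum, rises by 1.4 kcal/mol on the way from the gas phase into the SMD (solvation model based on density) continuum model of toluene, at B3LYP-D3(BJ)/def2-SVP, in electronic energy. Now the other solvent: the barrier, counted from the reactant at its lowest located minimum, rises by 4.0 kcal/mol on the way from the gas phase into a conductor-like polarizable continuum model of acetonitrile, at B3LYP-D3(BJ)/def2-SVP, in electronic energy. Its second model completes the set: the barrier, counted from the reactant at its lowest located minimum, rises by 3.5 kcal/mol on the way from the gas phase into the SMD (solvation model based on density) continuum model of acetonitrile, at B3LYP-D3(BJ)/def2-SVP, in electronic energy.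

Where does the step lead? The path ends with a -46.4 kcal/mol reaction energy between the minima at the two ends of the path, in electronic energy at B3LYP-D3(BJ)/def2-SVP in the gas phase. It also shows a -47.7 kcal/mol reaction energy between the minima at the two ends of the path, in electronic energy at ωB97M-V/def2-TZVP//B3LYP-D3(BJ)/def2-SVP in the gas phase.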